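On seeing `C([N:7](C(C)C)C(C)C)Cn1c(ccc2c1nc(cc2C)C)=O.C([CH2:9][Br:8])=C>>CC([N+:7]([CH2:9]C=C)(CCn1c2c(c(C)cc(C)n2)ccc1=O)C(C)C)C.[Br-:8]`, the forecaster reasoned that the lone pair of N7 would attack C9 from the back, with bromide leaving along the same line. The step is a substitution of halide by a tertiary amine.

What did that picture imply for the energy? The forecaster reasoned that two neutral partners would give an ammonium cation and a bromide anion. It expected that separation of charge to raise the barrier. What should help? The forecaster thought the vinyl group next to C9 would stabilise the five-coordinate arrangement, and it expected this to lower the barrier against a simple alkyl bromide. Bromide should also be a good leaving group. And what should hurt? The forecaster argued that the branched groups on N7 would press against the allyl methylene, and it expected that to cost energy. That same pressure should keep N7 at a distance from C9, so the forming bond should stay long. Could the ring system help? The forecaster thought the lactam carbonyl group and the ring nitrogen might sit near the ammonium centre, but it expected this to reduce the barrier only slightly. It judged that the free energy barrier would lie close to the electronic one. It also expected considerable stretching of C9-Br8 at the saddle point. The forecaster concluded with one figure for the barrier and one length for each changing bond.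

Now for the calculation. The neural network potential OrbMol v2 provided both energies and geometries. To read what comes next: gas-phase free energy (low modes treated after Grimme, at 298 K and 1 atm) is meant, measured from the two partners' complex, if nothing else is said.

How high is the climb? The computed step has a 29.4 kcal/mol barrier. The blind guess of 26.0 kcal/mol for the barrier ended up 3.4 kcal/mol too low. The barrier rests on one initial conformer.

Next, the geometry. GFN2-xTB supplied the Wiberg bond orders and the charges. How far have the two bonds changed? You read an N7-C9 bond order of 0.34 at the transition state and a C9-Br8 bond order of 0.43.

What do you find for the new bond? The computation shows N7-C9 at 1.54 Å at the path's product end, and beside it N7-C9 measuring 2.06 Å at the saddle point. The guess of 2.12 Å for N7-C9 came out 0.06 Å too long.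

And the bond to bromide? The structures offer C9-Br8 measuring 1.96 Å at the start of the path and C9-Br8 measuring 2.62 Å in the transition structure. The guess of 2.52 Å for C9-Br8 came out 0.10 Å too short. The potential was fitted to ωB97M-V/def2-TZVPD.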